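The bonds to be made and broken are named by the atom labels in `CC[C:7]#[N+:2][N-:8]C.CO[C:4]#[CH:1]>>CC[c:7]1[n:2][n:8](C)[cH:1][c:4]1OC`. As drawn, from left to right, this step is a 1,3-dipolar cycloaddition of a nitrile imine to an alkyne.

The nitrile imine `CC[C:7]#[N+:2][N-:8]C` carries its reacting atoms as an unbranched run of three, C7, N2 and N8. C7 bears an ethyl group and is joined to N2 by a triple bond. N2 carries the formal positive charge. N8 carries the formal negative charge and a methyl group. The alkyne `CO[C:4]#[CH:1]` has its triple bond between C4 and C1. C4 bears a methoxy group through its oxygen, and C1, the terminal carbon, bears a hydrogen atom.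

Two bonds form. C7-C4 joins the ethyl-bearing carbon of the nitrile imine to the methoxy-bearing carbon of the alkyne. N8-C1 joins the methylated nitrogen to the hydrogen-bearing carbon of the alkyne. N2 takes no new partner and stays between C7 and N8. No bond breaks outright in this step; what is given up is bond order. C7-N2, a triple bond in the nitrile imine, is a double bond in the product as drawn, and C4-C1, a triple bond in the alkyne, is a double bond there too. The product `CC[c:7]1[n:2][n:8](C)[cH:1][c:4]1OC` is a five-membered ring of C7, N2, N8, C1 and C4 that holds both new bonds, with the ethyl group on C7, the methoxy group on C4, the methyl group on N8 and the hydrogen on C1, and it carries no formal charges.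

Electronic energies in the gas phase, barriers from the separated molecules; both levels on geometries from B3LYP-D3(BJ)/def2-SVP. 8.2 kcal/mol at M06-2X/def2-TZVP, 6.8 kcal/mol at ωB97M-V/def2-TZVP: this step's barrier moves by -1.4 kcal/mol between the two. Its class, 103 steps computed alike, has a median of -1.5 kcal/mol for that change, with eight of ten from -2.1 kcal/mol to -1.1 kcal/mol: this step lies inside that span. In eight of ten or more of these steps the class's median, added to the barrier at M06-2X/def2-TZVP, gave the barrier at ωB97M-V/def2-TZVP to within 0.6 kcal/mol: on a next step of the class computed alike allow for that much. This step's own sum, 6.7 kcal/mol, misses its barrier at ωB97M-V/def2-TZVP by 0.1 kcal/mol: within the allowance; taken as it is, the barrier at M06-2X/def2-TZVP misses that at ωB97M-V/def2-TZVP by 1.4 kcal/mol; this step is one of the 103 steps counted.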